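Which groups sit on the reacting atoms in `[CH3:7][OH:1].COC[C:6](C(C)C)=[O:3]>>[CH2:7]=[O:1].COC[C@@H:6](C(C)C)[OH:3]`? Methanol, `[CH3:7][OH:1]`, offers a carbon and an oxygen: C7 carries three hydrogens, H7 among them, and is bonded to O1, which carries H1. The ketone, `COC[C:6](=[O:3])C(C)C`, has C6 as its carbonyl carbon and O3 as its carbonyl oxygen. C6 bears no hydrogen. It carries an isopropyl group on one side and a methoxymethyl group on the other, and the ether oxygen of that group stands one carbon away from C6.

The step drawn here, read from left to right, is an uncatalysed transfer of two hydrogens from an alcohol to a carbonyl group.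

Which bonds change? Two bonds break and two form. H7 passes from carbon to carbon: H7-C7 breaks and H7-C6 forms. H1 passes from oxygen to oxygen: O1-H1 breaks and H1-O3 forms. The two hydrogens thus arrive at the two different atoms of the carbonyl group, and they leave two neighbouring atoms of methanol.

What happens to the bond between the heavy atoms on each side? C7-O1 rises to a double bond. C6-O3 drops to a single bond. The isopropyl and methoxymethyl groups stay on C6 as drawn, and the ether oxygen keeps both of its bonds.

What is new in the products? Methanol has become formaldehyde, `[CH2:7]=[O:1]`, in which C7 bears two hydrogens and a double bond to O1. The ketone has become a secondary alcohol, `COC[C@H:6]([OH:3])C(C)C`. Its C6 now bears the former H7 and the hydroxyl oxygen O3 beside the two original groups, and it is a stereocentre, drawn as one enantiomer.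

Geometries from B3LYP-D3(BJ)/def2-SVP; on them electronic energies in the gas phase, barriers from the separated molecules.

The barrier of this step: 26.6 kcal/mol at B3LYP/def2-SVP; 21.5 kcal/mol at B3LYP-D3(BJ)/def2-SVP; the move, -5.1 kcal/mol.

The class's own record, 75 steps computed alike: a median move of -5.2 kcal/mol, eight of ten from -6.8 kcal/mol to -4.2 kcal/mol: this step lies inside that span.

For a next step of this class computed alike: add the class's median to the barrier at B3LYP/def2-SVP and allow for 1.6 kcal/mol: in eight of ten or more of these steps the sum lay that near the barrier at B3LYP-D3(BJ)/def2-SVP.

For this step the sum is 21.4 kcal/mol and the barrier at B3LYP-D3(BJ)/def2-SVP 21.5 kcal/mol: 0.1 kcal/mol apart, within the allowance; with nothing added the two barriers lie 5.1 kcal/mol apart; this step is itself among the 75 steps counted. This step's barrier is better taken from ωB97M-V/def2-TZVP, which on the same geometries gives 30.2 kcal/mol.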